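Question: in the step `[N-:5]=[N+:7]=[O:1].COC(=O)C1=CC(=O)[CH:4]=[CH:3]C1=O>>COC(=O)C1=CC(=O)[C@@H:4]2[O:1][N:7]=[N:5][C@@H:3]2C1=O`, which bonds change, and what margin belongs to a further step of its class?

Answer: C3 and C4 each carry one hydrogen, and each is bonded to a ketone carbonyl carbon of the six-membered ring. The carbonyl carbon beside C3 is bonded in turn to the ring carbon that bears the methyl ester group, while the carbonyl carbon beside C4 is bonded to a ring carbon with one hydrogen. The step drawn here, read from left to right, is a 1,3-dipolar cycloaddition of nitrous oxide to an alkene.

The first reactant is a three-atom chain, with N5 at one end bearing the negative formal charge, N7 in the centre bearing the positive one, and O1 at the other end; N7 is drawn with a double bond to each neighbour. The second reactant is a neutral six-membered ring with two ketone groups opposite each other, two carbon-carbon double bonds and the ester group. The product is one neutral bicyclic molecule that holds all the atoms of both reactants. Its new five-membered ring runs C4, O1, N7, N5, C3, and this ring and the six-membered ring share C3 and C4. Two bonds form: O1-C4 forms and N5-C3 forms. No bond breaks as drawn. C4-C3 drops to a single bond, and O1-N7 drops to a single bond. The one double bond of the new ring lies between the two nitrogens. C3 and C4 are drawn as stereocentres in the product.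

Only the level of the energy changes: the geometries are those of B3LYP-D3(BJ)/def2-SVP; the comparison is of electronic energies in the gas phase; by reaction energy is meant the difference between the separate, relaxed molecules of the two sides. This step's reaction energy is 4.4 kcal/mol at B3LYP-D3(BJ)/def2-SVP and 8.0 kcal/mol at B3LYP-D3(BJ)/def2-TZVP: a shift of +3.6 kcal/mol. Over 152 counted steps of this class, shifts run from +3.4 kcal/mol to +4.7 kcal/mol in eight cases of ten, with a median of +4.0 kcal/mol; this step is among those counted and lies inside that span. For a further step in this class, add 4.0 kcal/mol to the value at B3LYP-D3(BJ)/def2-SVP, and the result estimates its reaction energy at B3LYP-D3(BJ)/def2-TZVP, allowing 0.7 kcal/mol, that span's farthest reach from its median; it is the shift's spread that the margin measures: how near either level comes to the true value is another matter. For this step the rule yields 4.4 kcal/mol plus 4.0 kcal/mol, that is 8.4 kcal/mol, against 8.0 kcal/mol at B3LYP-D3(BJ)/def2-TZVP, 0.4 kcal/mol away, inside the margin. This step's reaction energy is better taken from ωB97M-V/def2-TZVP, which on the same geometries gives -1.4 kcal/mol.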